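The forecaster could see the structures, the bonds that change, the level and the medium, and it could see no number of the calculation. The reaction before it is `C[S:9]c1cccc(F)c1.C[C:4](=[O:7])[O:5][OH:6]>>C[S@@:9](c1cccc(F)c1)=[O:6].C[C:4]([OH:7])=[O:5]`. As drawn, from left to right, this step is an oxidation of a sulfide or thiophene at sulfur by a peracid. The barrier is computed for the neutral sulfide and the neutral peracid in the gas phase, so it gives no rate, and this step alone does not show how a sulfide compares with its sulfoxide. Partner A is `C[S:9]c1cccc(F)c1`, which bears S9, and partner B is `C[C:4](=[O:7])[O:5][OH:6]`, which bears C4, O5, O6, O7 and H6.

What do the drawn structures demand? In partner A, S9 carries a methyl group and an aryl ring, and the ring bears a fluorine meta to sulfur. In partner B, C4 carries a methyl group, the carbonyl oxygen O7 and the peroxide oxygen O5, and O5 is joined to O6, which bears H6. Two bonds form and two break: S9-O6 and H6-O7 form, while O6-H6 and O6-O5 break. In the drawn product, O5-C4 rises to a double bond and C4-O7 drops to a single bond.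

What could be reasoned from that alone? The forecaster pictured the lone pair of S9 attacking O6 along the axis of the weak O6-O5 bond. It reasoned that H6 would migrate toward O7 in the same step. The forecaster judged that the meta fluorine should raise the barrier slightly. It reasoned that the acetyl group would make O6 a good electrophile and O7 a good proton acceptor, so that the barrier should come down.

And the shape of the transition state? The forecaster expected S9-O6 to be long there. It expected H6 to be still essentially bonded to O6 and only slightly stretched. The forecaster reasoned that S9-O6 would stay far from its final length and that O6-H6 would stay nearly intact. A large release of energy was also expected over the step. From these points the forecaster concluded that the transition state should lie early.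

How high is the climb? Here the level is ωB97M-V/def2-TZVP//B3LYP-D3(BJ)/def2-SVP in the gas phase, energies are told in electronic energy and a barrier is measured from the separated molecules, save where something else is named. A first question is what the saddle point costs each partner and what the partners return to each other. The 2.4 kcal/mol of electronic energy to distort partner A, the 27.6 kcal/mol of electronic energy to distort partner B and the electronic interaction energy of -23.2 kcal/mol between them add up to the barrier of 6.8 kcal/mol in electronic energy above the separated molecules at B3LYP-D3(BJ)/def2-SVP in the gas phase. The figure for the whole climb is a barrier of 17.7 kcal/mol in electronic energy above the separated molecules at ωB97M-V/def2-TZVP//B3LYP-D3(BJ)/def2-SVP in the gas phase. The blind forecast of 12.0 kcal/mol for the barrier in electronic energy above the separated molecules at ωB97M-V/def2-TZVP//B3LYP-D3(BJ)/def2-SVP in the gas phase came out 5.7 kcal/mol too low. Over the whole step, the calculation arrives at a reaction energy that comes to -42.3 kcal/mol in electronic energy between the separate, relaxed molecules of the two sides at ωB97M-V/def2-TZVP//B3LYP-D3(BJ)/def2-SVP in the gas phase.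

What does the saddle point look like? The optimised structure has a single imaginary frequency of 324i cm-1. The new bond to sulfur comes first. The product carries S9-O6 at 1.53 Å at the product end of the path, and the saddle point has S9-O6 at 2.12 Å at the transition state. The forecast of 2.05 Å for S9-O6 came out 0.07 Å too short, which counts as a hit.

Now the bond from O6 to its hydrogen. Partner B brings O6-H6 at 0.99 Å at the reactant end of the path, and the saddle point has O6-H6 at 1.01 Å at the transition state. The forecast of 1.02 Å for O6-H6 came out 0.01 Å too long, which counts as a hit. The remaining two bonds stand at H6-O7 at 1.64 Å and O6-O5 at 1.85 Å.

Has charge moved between the partners by then? For this question and the next, the bond orders are of Wiberg's kind, in the IAO basis and the charges are IAO charges, at B3LYP-D3(BJ)/def2-SVP. Partner A has given up 0.45 e of charge at the transition state, and partner B has taken up 0.45 e of charge at the transition state. On the orbital side, the gap from the HOMO of partner B to the LUMO of partner A at B3LYP-D3(BJ)/def2-SVP, 7.2 eV, is larger than the gap from the HOMO of partner A to the LUMO of partner B at B3LYP-D3(BJ)/def2-SVP, 5.5 eV. Within partner B, the calculation has O5 with a charge of -0.16 e at the reactant end of the path and O5 with a charge of -0.36 e at the transition state.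

How far has each bond come? S9-O6 has covered 41% of the way to its product bond order, and O6-O5 has covered 50% of the way to its product bond order. H6-O7 has covered 14% of the way to its product bond order, and O6-H6 has covered 10% of the way to its product bond order. At the acid end of the saddle point stand O5-C4 with a bond order of 1.32 and C4-O7 with a bond order of 1.58. The four forming and breaking bonds have made 29% of their change in bond order on average, with a synchronicity of 0.61 at the transition state. Along the path the bonds change in one stage.

Where on the path does that leave the saddle point? The blind forecast that the transition state would be early holds: the transition state is early.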